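First sight of the reaction, `[CH:6]#[CH:7].C[N:5]([CH:3]=O)[CH2:4]O>>O=[CH:3][CH:7]=[CH2:6].C/[N:5]=[CH:4]\O`, brings one thought: the formyl carbon C3 has to move from N5 onto an alkyne carbon. Partner A is `C[N:5]([CH:3]=O)[CH2:4]O`, which bears C3, C4, N5 and H4, and partner B is `[CH:6]#[CH:7]`, which bears C6 and C7. C3 leaves N5 and bonds to C7, while H4 goes from C4 to C6. So two bonds break, N5-C3 and C4-H4, and two form, C3-C7 and C6-H4. C4-N5 rises to a double bond, and the triple bond C7-C6 ends as a double bond. The reacting atoms form a ring of six atoms: C3, N5, C4, H4, C6 and C7.

The forecaster pictured a six-centre group transfer in which all of this would happen at once. The forecaster reasoned that the nitrogen lone pair should strengthen N5-C3 by feeding into the carbonyl, and that this help would be lost ahead of the new double bond to C4. Acetylene was thought to be a poor acceptor, since its pi system should be unpolarised and the new bonds would have to go onto a linear molecule. The hydroxyl group on C4 and the conjugation open to the formyl carbon should help a little. The forecaster judged these to be secondary effects when it fixed its figure for the barrier. The forecaster reasoned that bond making and bond breaking should be balanced, and that this should give a central transition state. The forecaster pictured H4 about midway between C4 and C6, with C4-H4 stretched and C6-H4 still longer.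

Now to the energies: unless something else is named, an energy here is an electronic energy at ωB97M-V/def2-TZVP on geometries from B3LYP-D3(BJ)/def2-SVP in the gas phase, and a barrier is counted from the separated molecules. A first figure for the climb is a 43.1 kcal/mol barrier in electronic energy above the separated molecules at B3LYP-D3(BJ)/def2-SVP in the gas phase. The main figure is a 55.0 kcal/mol barrier in electronic energy above the separated molecules at ωB97M-V/def2-TZVP//B3LYP-D3(BJ)/def2-SVP in the gas phase. The blind forecast of 46.0 kcal/mol for the barrier in electronic energy above the separated molecules at ωB97M-V/def2-TZVP//B3LYP-D3(BJ)/def2-SVP in the gas phase lies 9.0 kcal/mol under the calculated value. Across the whole step, the energy change is a -12.9 kcal/mol reaction energy in electronic energy between the separate, relaxed molecules of the two sides at ωB97M-V/def2-TZVP//B3LYP-D3(BJ)/def2-SVP in the gas phase.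

What does the climb pay for? The electronic distortion energy of partner B at B3LYP-D3(BJ)/def2-SVP in the gas phase, 23.0 kcal/mol, is smaller than that of partner A, 45.9 kcal/mol. Against that stands an electronic interaction energy of -25.9 kcal/mol between the two distorted partners at the transition state at B3LYP-D3(BJ)/def2-SVP in the gas phase.

The saddle point itself has a single imaginary frequency of 878i cm-1. That motion belongs to the hydrogen: C4-H4 makes up 61% of the stretching of the four forming and breaking bonds in the imaginary mode, and C6-H4 makes up 34% of the stretching of the four forming and breaking bonds in the imaginary mode.

Take the bond that H4 leaves. The path opens with C4-H4 measuring 1.11 Å at the reactant end of the path and reaches C4-H4 measuring 1.50 Å at the transition state. The forecast of 1.35 Å for C4-H4 is 0.15 Å shorter than the calculated value. On the other side of the hydrogen, the optimised structure has C6-H4 measuring 1.25 Å. The forecast of 1.45 Å for C6-H4 is 0.20 Å longer than the calculated value.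

Now the formyl carbon. Its old bond goes from N5-C3 measuring 1.36 Å at the reactant end of the path to N5-C3 measuring 1.44 Å at the transition state. Its new bond stands at C3-C7 measuring 2.24 Å, and the finished bond shows C3-C7 measuring 1.48 Å at the product end of the path.

Lengths are one measure of how far each bond has come, and electron counts are another: charges are IAO charges and bond orders are Wiberg bond orders in the IAO basis, at B3LYP-D3(BJ)/def2-SVP. The new double bond shows a bond order of 1.24 for C4-N5 at the transition state, and the old triple bond shows a bond order of 2.32 for C7-C6. Turning to charge, the path runs from C4 with a charge of 0.06 e at the reactant end of the path to C4 with a charge of 0.14 e at the transition state.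

For the hydrogen, C4-H4 stands at 65% of its change in bond order, and C6-H4 stands at 62% of its change in bond order. For the formyl carbon, C3-C7 stands at 26% of its change in bond order, and N5-C3 stands at 19% of its change in bond order. Over the whole ring, on average the four forming and breaking bonds stand at 43% of their change in bond order, with a synchronicity of 0.69 at the transition state. The blind forecast that the transition state would be central holds: this is a central transition state.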